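`COC[C:5](COC)=[O+:2][BH3-:9]`

Two methoxymethyl groups sit on C5, and C5 is doubly bonded to O2, as drawn here: `COC[C:5](COC)=[O+:2][BH3-:9]>>COC[CH:5](COC)[O:2][BH2:9]`. O2 carries the formal plus charge and is bonded to B9, which carries the formal minus charge and three hydrogens, H9 among them. On the right side the former H9 sits on C5, O2 stands between C5 and B9 with a single bond to each, and boron keeps two hydrogens; the formal charges are gone. So H9-C5 forms, B9-H9 breaks and C5-O2 drops to a single bond.

As drawn, from left to right, this step is a hydride shift from boron to carbon in the Lewis adduct of a borane and a carbonyl compound.

The saddle point and the minima on both sides were optimised at B3LYP-D3(BJ)/def2-SVP, and every other level below is a single point on those geometries. Questions for later me: how high is the barrier for carrying H9 from B9 over to C5, and how far does that number differ from one level to the next? And what does the reaction energy come to at each level?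

Barriers are counted from the reactant at its lowest located minimum; unless something else is named they are given in electronic energy, in the gas phase, at B3LYP-D3(BJ)/def2-SVP. Start with the level of the geometries, where the calculation finds a 17.0 kcal/mol barrier in electronic energy above the reactant at its lowest located minimum at B3LYP-D3(BJ)/def2-SVP in the gas phase. The step as a whole comes with a -35.9 kcal/mol reaction energy in electronic energy between the separate, relaxed molecules of the two sides at B3LYP-D3(BJ)/def2-SVP in the gas phase.

Now to the first single point, where functional and basis set both differ from those of the geometry's level. This single point gives a 16.1 kcal/mol barrier in electronic energy above the reactant at its lowest located minimum at M06-2X/6-31G(d)//B3LYP-D3(BJ)/def2-SVP in the gas phase. For the step as a whole it gives a -38.5 kcal/mol reaction energy in electronic energy between the separate, relaxed molecules of the two sides at M06-2X/6-31G(d)//B3LYP-D3(BJ)/def2-SVP in the gas phase. In electronic energy in the gas phase, the change from B3LYP-D3(BJ)/def2-SVP to M06-2X/6-31G(d)//B3LYP-D3(BJ)/def2-SVP moves the barrier, counted from the reactant at its lowest located minimum, by 0.9 kcal/mol, which counts as about the same.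

Then only the basis set changes. On the same geometries the calculation now has a 15.7 kcal/mol barrier in electronic energy above the reactant at its lowest located minimum at M06-2X/def2-TZVP//B3LYP-D3(BJ)/def2-SVP in the gas phase. The step as a whole carries a -38.5 kcal/mol reaction energy in electronic energy between the separate, relaxed molecules of the two sides at M06-2X/def2-TZVP//B3LYP-D3(BJ)/def2-SVP in the gas phase. In electronic energy in the gas phase, the change from B3LYP-D3(BJ)/def2-SVP to M06-2X/def2-TZVP//B3LYP-D3(BJ)/def2-SVP lowers the barrier, counted from the reactant at its lowest located minimum, by 1.3 kcal/mol.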